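At the reactant end of the path, before any bond has started to change, stand two ketenes, and the reaction as drawn is `O=[C:4]=[CH:6]C(F)(F)F.CC(C(C)C)=[C:2]=[O:1]>>C/C(C(C)C)=[C:2]1\[C@H:6](C(F)(F)F)[C:4](=O)[O:1]1`. As drawn, from left to right, this step is a [2+2] cycloaddition of two ketenes to a 4-alkylidene beta-lactone (the diketene type).

One ketene, `O=[C:4]=[CH:6]C(F)(F)F`, has a carbonyl carbon, C4, joined by a double bond to C6, and C6 carries one hydrogen and the trifluoromethyl group. The other ketene, `CC(C(C)C)=[C:2]=[O:1]`, has its central carbon, C2, doubly bonded on one side to the oxygen O1 and on the other side to a carbon that carries a methyl group and an isopropyl group. That substituted carbon has no label, and its double bond to C2 stands on both sides of the reaction. The oxygen on C4 likewise stays doubly bonded to C4 on both sides.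

Two bonds form between the ketenes. C6-C2 is a new bond from the carbon that bears the trifluoromethyl group to the central carbon of the other ketene. C4-O1 is a new bond from the carbonyl carbon of the trifluoromethyl ketene to the oxygen of the other ketene. C6-C4 drops to a single bond, and C2-O1 drops to a single bond.

The product, `C/C(=[C:2]1/[O:1][C:4](=O)[C@H:6]1C(F)(F)F)C(C)C`, contains every atom of both ketenes. It holds a four-membered ring made of C2, C6, C4 and O1. In that ring C4 is the carbonyl carbon of the lactone, bonded to its own oxygen and to O1. C2 is bonded to O1 and C6 within the ring, and outside the ring it is doubly bonded to the carbon with the methyl and isopropyl groups. C6 now has four single bonds, to C2, C4, its hydrogen and the trifluoromethyl group, and it is drawn with a defined configuration.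

The groups at the reacting atoms are therefore these: the trifluoromethyl group and a hydrogen on C6, the carbonyl oxygen on C4, no substituent on O1, and on C2 the carbon with the methyl and isopropyl groups.

How far a bond has come means the share that it has made of its change in Wiberg bond order between the path's two ends; energies are electronic, at B3LYP-D3(BJ)/def2-SVP, in the gas phase, counted from the complex of the two partners. 30.9 kcal/mol is the barrier, -25.6 kcal/mol the reaction energy. The saddle point in numbers: C6-C2 2.04 Å (bond order 0.39) and C4-O1 1.98 Å (bond order 0.29). There the two forming bonds have come 34% of their way on the mean; in its class, 251 steps computed alike, the median is 33% and eight of ten lie between 26% and 44%: this step lies inside that span. Up to a reaction energy of -30.8 kcal/mol, their median, these steps make up the more downhill half, with saddle points at a median of 28%; the other half at 39%: in this class the bonds have come less far at the saddle points of the more downhill steps; this step is of the less downhill half. The 87 classes computed alike, cut in three by their median reaction energies: in the most downhill third (-107.9 kcal/mol to -31.5 kcal/mol) the classes' saddle points lie at a median of 27%, in the middle third at 39%, in the third at the uphill end (-9.5 kcal/mol to +39.7 kcal/mol) at 51%; this step's class, at -30.8 kcal/mol, is of the middle third; for related steps textbooks know this direction, the more downhill the earlier the saddle point, as the Hammond postulate. Over the steps of this step's class the bond in C6-C2's place is the further along at the saddle point in 97 of every 100, the one in C4-O1's place in 0; in 3 the two are level or no call can be made; for this step no call can be made. Within 11 points of the median of this step's class: there lie eight of ten or more of its steps, and so much a next step of the class has to allow for; less far the more downhill that next step is.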